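Read from the structures as drawn, `CN(C)C(=O)c1ccccc1-[c:1]1[n:3][n:8][n:9](C)[n:4]1>>CN(C)C(=O)c1ccccc1[C:1]#[N+:4][N-:9]C.[N:3]#[N:8]` has a methyl group on N9 and a substituted benzene ring on C1, and these are the two ring atoms of the reactant that carry a substituent. As drawn, from left to right, this step is a loss of dinitrogen from a 2,5-disubstituted tetrazole to a nitrile imine.

The reactant is a single neutral molecule made of two rings joined by one carbon-carbon bond. The five-membered ring holds one carbon and four nitrogens, in the sequence C1, N3, N8, N9, N4 and back to C1. N3, N8 and N4 bear no substituent. The benzene ring has two substituents on neighbouring ring carbons: one of these carbons is bonded to C1, and the other holds a dimethylamide group. The carbonyl carbon of that group is attached directly to the benzene ring, and its nitrogen bears two methyl groups. The dimethylamide group therefore stands next to the carbon that links the two rings, and no bond within it changes in this step.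

Two bonds of the five-membered ring break, C1-N3 and N9-N8, and the ring opens. N3 and N8 depart as one molecule of dinitrogen, and N8-N3 is drawn there as a triple bond. The other product is an open chain of C1, N4 and N9. C1 now bears the benzene ring and a triple bond to N4, N4 carries a formal positive charge, and N9 carries a formal negative charge alongside its methyl group.

Counted from the reactant at its lowest located minimum: electronic energies, gas phase, geometries from B3LYP-D3(BJ)/def2-SVP throughout. This step's barrier is 43.4 kcal/mol at B3LYP/def2-SVP and 41.9 kcal/mol at B3LYP-D3(BJ)/def2-SVP: it moves by -1.5 kcal/mol. The 125 steps of its class computed alike show 0.0 kcal/mol in the median for that change, eight of ten between -0.5 kcal/mol and +0.2 kcal/mol: this step lies under the lower end of that span. The class's median move, 0.0 kcal/mol, is small: what counts on a next step of this class computed alike is the allowance: the barrier at B3LYP/def2-SVP with the median added came within 0.5 kcal/mol of the barrier at B3LYP-D3(BJ)/def2-SVP in eight of ten or more of these steps. Tried on this step: 43.4 kcal/mol expected, 41.9 kcal/mol found at B3LYP-D3(BJ)/def2-SVP: off by 1.5 kcal/mol, outside the allowance.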